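A first look at `[c:5]1([O:7][CH2:11][CH:4]=[CH2:9])[cH:3][c:2]([c:1](c[c:10]1C(c1ccccc1)(C)C)O)C(c1ccccc1)(C)C>>C([C:2]1=[C:1](O)C=[C:10]([C:5](=[O:7])[C@H:3]1[CH2:9][CH:4]=[CH2:11])C(C)(C)c1ccccc1)(c1ccccc1)(C)C` goes straight to the ring. The forecaster thought that this ring would give up its benzene character in the product. It reasoned that the new carbonyl group would repay only part of that loss. In kind, the step is the Claisen rearrangement of an allyl aryl ether.

The drawing gives the details. In the reactant, O7 joins ring carbon C5 to the allyl chain of C11, C4 and C9, with C4 and C9 doubly bonded. C2 and C10 each carry a cumyl group, C1 carries the hydroxy group, and C3 carries a hydrogen. In the product, C9-C3 forms and C11-O7 breaks. O7-C5 rises to a double bond, C4-C11 becomes a double bond and C2-C1 becomes double. C9-C4 falls to a single bond, C5-C3 falls to a single bond and C3-C2 turns into a single bond.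

The forecaster reasoned that the hydroxy group would help the transition state slightly and would also stabilise the reactant, so it expected little net effect. The forecaster thought that the cumyl group on C10 would give a small gain by pushing the ether chain toward C3. The cumyl group on C2 was thought to make the approach of C9 to C3 harder. The forecaster judged that these effects would nearly cancel and that a slight penalty would remain. It concluded that the barrier should sit close to the value of the parent allyl phenyl ether.

For the transition state the forecaster pictured two partial bonds in near balance, with bond breaking somewhat ahead of bond making. It expected the ring to resist early bonding at C3. It reasoned that the cumyl group on C2 would also hold C9 a little farther off. The forecaster expected C9-C3 in the transition state to be slightly longer than C11-O7.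

Now the energies. Energies are gas-phase electronic energy, counted from the minimum at the start of the path. The origin of both geometries and energies is OrbMol v2 (a neural network potential). The step faces a barrier of 37.4 kcal/mol. The blind forecast of 37.0 kcal/mol for the barrier was 0.4 kcal/mol too low. The energy balance of the step is a 9.2 kcal/mol reaction energy, between the minima at either end. The barrier is that of a single initial conformer.

Next, the bonds themselves. The Wiberg bond orders were taken from GFN2-xTB. The two bonds that are made and broken show a C9-C3 bond order of 0.36 at the saddle point and a C11-O7 bond order of 0.34. The allyl chain has a C4-C11 bond order of 1.48 and a C9-C4 bond order of 1.45. The carbonyl carbon has an O7-C5 bond order of 1.42. The ring carbon C3 has a C5-C3 bond order of 1.20 and a C3-C2 bond order of 1.24. Around the ring come a C5-C10 bond order of 1.16 and a C2-C1 bond order of 1.48.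

That leaves the distances. The ether bond has a C11-O7 distance of 1.43 Å in the path's first minimum. Next comes a C11-O7 distance of 2.05 Å at the saddle point, and the forecast of 2.20 Å for C11-O7 was 0.15 Å too long. The new carbon-carbon bond measures a C9-C3 distance of 1.56 Å at the product end of the path. The matching figure for the partial bond is a C9-C3 distance of 2.14 Å in the transition structure; the forecast of 2.35 Å for C9-C3 came out 0.21 Å too long. The potential imitates ωB97M-V with def2-TZVPD. To agree with DFT on steps of this kind, the energy of the saddle point was lowered by three tenths of a kcal/mol.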